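What happens, bond by bond, when this ring compound gives off carbon dioxide?

Good question, and we can take it slowly, beginning at the reactant end of the path, where every bond still stands as drawn. Here is the reaction, with labels on the reacting atoms: `O=[N+]([O-])c1ccc(-c2cc[c:9](-[c:2]3[n:7][o:5][c:6](=O)[o:8]3)cn2)cc1>>O=[C:6]=[O:5].O=[N+]([O-])c1ccc(-c2cc[c:9]([N:7]=[C:2]=[O:8])cn2)cc1`. As drawn, from left to right, this step is a loss of carbon dioxide from a dioxazolone to an isocyanate (the Lossen type).

Let us read the left side slowly. It holds a five-membered ring with two carbons, two oxygens and one nitrogen. Inside that ring, C2 is bound to N7 and to O8, N7 is bound to O5, and C6 stands between O5 and O8 and carries a carbonyl oxygen outside the ring. C2 also ties the ring to C9, a carbon of a pyridine ring, and that pyridine in turn carries a nitrophenyl group.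

Now the right side. C6 and O5 have left as carbon dioxide, along with the carbonyl oxygen. What remains on the pyridine is the isocyanate group, with C9 bound to N7, N7 to C2 and C2 to O8.

Comparing the two sides, you can list the changes: C9-N7 forms, while C9-C2, N7-O5 and C6-O8 break. That makes one new bond and three lost ones, and C9 has changed its neighbour from C2 to N7. In addition, C2-O8 rises to a double bond, and O5-C6 rises to a double bond as well.

To follow these bonds along the path we need two conventions. Energies are given in electronic energy at B3LYP-D3(BJ)/def2-SVP in the gas phase, unless something else is named, and a barrier is counted from the minimum at the reactant end of the path. Also, bond orders are Wiberg bond orders in the IAO basis.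

With those in hand, keep your eye on C6-O8 and N7-O5 in the ring, and on C9-C2 and C9-N7 at its edge. At 26% of the stretch of the path in which the bonds change the electronic energy at B3LYP-D3(BJ)/def2-SVP in the gas phase is 38.0 kcal/mol above the minimum at the reactant end of the path, with C9-N7 at 2.27 Å (bond order 0.06), C9-C2 at 1.51 Å (0.93), N7-O5 at 1.73 Å (0.63), C6-O8 at 1.98 Å (0.35).

Where does the transition state lie? The transition state lies at 37% of the stretch of the path in which the bonds change. And how high is it? The climb comes out as a barrier of 42.3 kcal/mol in electronic energy above the minimum at the reactant end of the path at B3LYP-D3(BJ)/def2-SVP in the gas phase. Beside it stands a barrier of 44.8 kcal/mol in electronic energy above the minimum at the reactant end of the path at ωB97M-V/def2-TZVP//B3LYP-D3(BJ)/def2-SVP in the gas phase.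

How far have the four bonds come there? The four forming and breaking bonds have made 45% of their change in bond order at the transition state, on average: by that measure (under 40% early, over 60% late) it is central; where it lies on the way, in per cent of the stretch, is another measure.

And do they change together or one after the other? Along the path C9-N7 lags behind C6-O8, and along the path N7-O5 changes before C9-C2. The path runs in one stage.

Turn now to C9, where C9-N7 and C9-C2 are the bonds to read. At 97% of the stretch of the path in which the bonds change the electronic energy at B3LYP-D3(BJ)/def2-SVP in the gas phase is 15.3 kcal/mol below the minimum at the reactant end of the path, with C9-N7 at 1.44 Å (bond order 0.94), C9-C2 at 2.02 Å (0.09), N7-O5 at 2.71 Å (0.00), C6-O8 at 2.58 Å (0.01). At 97% of that stretch the path is not yet at its end: the energy there lies 31.7 kcal/mol above the minimum at the product end of the path. For the whole step, the calculation finds a reaction energy of -47.0 kcal/mol in electronic energy between the minima at the two ends of the path at B3LYP-D3(BJ)/def2-SVP in the gas phase.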